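What barrier does the step `CC(C)(Br)[C:2]#[CH:5].C[BH:9]C>>CC(C)(Br)/[CH:2]=[CH:5]/[B:9](C)C` face, and what does its transition state look like?

The forecaster could see the structures, the bonds that change, the level of theory, the medium and what was asked. It could see no number of the calculation.

The step drawn here, read from left to right, is a hydroboration of an alkyne by a free monomeric borane, boron and hydrogen adding to one side over four centres.

Partner A is `[CH:5]#[C:2]C(C)(C)Br`, which bears C2 and C5, and partner B is `C[BH:9]C`, which bears H9 and B9.

In the drawn alkyne, C5 is the terminal carbon and carries one hydrogen. C2 is the internal carbon, joined to a carbon that bears two methyl groups and the bromine. In the borane, B9 carries two methyl groups and H9. Reading from left to right, C5-B9 forms, C2-H9 forms and B9-H9 breaks, and the triple bond of the alkyne appears as a double bond in the product.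

From these structures the forecaster reasoned that the empty orbital of boron would lead the attack on C5. The forecaster assumed that the barrier would include the loss of translational entropy on bringing two molecules together. The forecaster judged that the bromine would slightly dampen the nucleophilicity of the alkyne, and that this would raise the barrier a little. The forecaster inferred its figure for the barrier from these considerations. At the transition state the C5-B9 bond was expected to be well on its way to forming. The forecaster expected the C5-B9 distance at that point to stay longer than the final bond. The B9-H9 bond was expected to be stretched only modestly from its starting length. The forecaster reasoned that the transfer of H9 to C2 would trail the attack of boron. The forecaster concluded that the transition state would be early because the bond to boron would lead and the hydride transfer would be incomplete.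

The answer begins with the height of the barrier. For the energies, what follows is free energy (harmonic, 1 M) at PBE0-D3(BJ)/def2-TZVP on geometries from B3LYP-D3(BJ)/def2-SVP in the gas phase wherever nothing else is named, with each barrier counted from the separated molecules. The calculation gives a barrier of 8.7 kcal/mol in free energy (harmonic, 1 M) above the separated molecules at PBE0-D3(BJ)/def2-TZVP//B3LYP-D3(BJ)/def2-SVP in the gas phase. The blind forecast of 14.0 kcal/mol for the barrier in free energy (harmonic, 1 M) above the separated molecules at PBE0-D3(BJ)/def2-TZVP//B3LYP-D3(BJ)/def2-SVP in the gas phase was 5.3 kcal/mol too high. The step as a whole ends with a reaction energy in free energy (harmonic, 1 M) between the separate, relaxed molecules of the two sides at PBE0-D3(BJ)/def2-TZVP//B3LYP-D3(BJ)/def2-SVP in the gas phase that comes to -43.5 kcal/mol.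

The next question is what each partner spends on reaching its saddle-point shape. The electronic distortion energy of partner B at B3LYP-D3(BJ)/def2-SVP in the gas phase, 19.5 kcal/mol, is larger than that of partner A, 6.7 kcal/mol. Between the two stands an electronic interaction energy of -26.4 kcal/mol between the two distorted partners at the transition state at B3LYP-D3(BJ)/def2-SVP in the gas phase.

The geometry of the saddle point comes next, beginning with the bond from boron to the terminal carbon. The optimised structure has a C5-B9 distance of 1.78 Å at the transition state. The forecast of 1.85 Å for C5-B9 was 0.07 Å too long, which counts as a hit. The same bond reaches a C5-B9 distance of 1.56 Å at the product end of the path.

The bond that breaks starts from a B9-H9 distance of 1.21 Å at the reactant end of the path and then shows a B9-H9 distance of 1.24 Å at the transition state. The forecast of 1.35 Å for B9-H9 was 0.11 Å too long.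

At the transition state the new bond from C2 to the migrating hydrogen shows a C2-H9 distance of 1.92 Å, and the product end of the path shows a C2-H9 distance of 1.10 Å at the product end of the path.

Electronic structure gives the second view of this point. The charges are IAO charges and the bond orders are of Wiberg's kind, in the IAO basis, at B3LYP-D3(BJ)/def2-SVP. The saddle point carries a bond order of 0.54 for C5-B9 at the transition state, a bond order of 0.09 for C2-H9 and a bond order of 0.79 for B9-H9. The bond between the two alkyne carbons has a bond order of 2.31 for C5-C2.

Charge moves between the molecules as well. B9 carries a charge of 0.21 e on B9 at the reactant end of the path and then a charge of 0.03 e on B9 at the transition state. C5 shows a charge of -0.20 e on C5 at the reactant end of the path and then a charge of -0.15 e on C5 at the transition state. C2 shows a charge of -0.01 e on C2 at the reactant end of the path and then a charge of 0.10 e on C2 at the transition state. Counted by molecule, partner A has given up 0.25 e of charge at the transition state, and partner B has taken up 0.25 e of charge at the transition state.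

The last question is how far each bond has come. Along the path the bonds change in one stage. C5-B9 stands at 50% of its change in bond order at the transition state, while C2-H9 stands at 10% of its change in bond order. B9-H9 stands at 18% of its change in bond order. C5-B9 is further along than C2-H9 at the transition state, and at the transition state, B9-H9 is less advanced than C5-B9. On average the three forming and breaking bonds stand at 26% of their change in bond order at the transition state, and the same point has a synchronicity of 0.55 at the transition state. The blind forecast that the transition state would be early holds: the saddle point is early.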